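Let us put the step on the board: `c1coc(/[C:4]([CH3:2])=[CH:9]/[CH:5]=[O:7])c1>>c1coc([C:4](=[CH2:2])/[CH:9]=[CH:5]\[OH:7])c1`. The forecaster pictured the hydrogen passing between C2 and O7 through a pair of partly broken and partly formed bonds, and it reasoned that this passage would be costly.

Before we follow that thought further, let us read the drawing together. On the left, C4 carries three things: the methyl carbon C2, the furan ring, and a double bond to C9. C9 is joined to C5, and C5 is the aldehyde carbon, doubly bonded to O7. On the right, the former H2 is bonded to O7 as a hydroxyl hydrogen, C2 is a methylene end doubly bonded to C4, and C9 and C5 share a double bond. In the same step H2-O7 forms and H2-C2 breaks. C2-C4 rises to a double bond, C9-C5 rises to a double bond, C4-C9 drops to a single bond and C5-O7 drops to a single bond. The furan ring, five atoms with one oxygen among them, is drawn alike on both sides. The step drawn here, read from left to right, is a [1,5] sigmatropic shift of hydrogen from a methyl group, cis to the carbonyl group, to the oxygen of an enone or enal, giving a dienol.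

Now back to the forecaster's thinking. The forecaster expected the furan ring to lower the reactant and the transition state by a similar amount, and it concluded that the ring would barely change the barrier. It guessed a single figure for the barrier from those two thoughts. The forecaster judged the dienol to be less stable than the aldehyde, and it concluded that the step would run uphill. The forecaster reasoned that an uphill step should have a transition state resembling the product, so the saddle point should come late. It expected H2-C2 to be stretched beyond its normal length. It expected H2-O7 to be already fairly short and closer to its final length than H2-C2 to its starting length.

Now for the calculation. Unless the sentence names something else, read every energy as free energy (harmonic, 1 M) at ωB97M-V/def2-TZVP on geometries from B3LYP-D3(BJ)/def2-SVP in the gas phase and every barrier as measured from the minimum at the reactant end of the path. What does the path look like between its two ends? The path has a single stage. Let us take the medium up ahead of the main figure. Going from the gas phase to the SMD (solvation model based on density) continuum model of toluene at B3LYP-D3(BJ)/def2-SVP, in electronic energy, moves the barrier, counted from the reactant at its lowest located minimum, by 0.5 kcal/mol: the two values count as about the same. Going from the gas phase to the SMD (solvation model based on density) continuum model of acetonitrile at B3LYP-D3(BJ)/def2-SVP, in electronic energy, moves the barrier, counted from the reactant at its lowest located minimum, by 0.8 kcal/mol: the two values count as about the same. For the climb itself, the barrier in free energy (harmonic, 1 M) above the minimum at the reactant end of the path in the gas phase, always with the saddle point and the minima on both sides as optimised at B3LYP-D3(BJ)/def2-SVP, comes to 26.4 kcal/mol at B3LYP-D3(BJ)/def2-SVP, 28.4 kcal/mol at M06-2X/def2-TZVP, 24.6 kcal/mol at PBE0-D3(BJ)/def2-SVP, 29.2 kcal/mol at ωB97X-D/6-311+G(d,p) and 28.7 kcal/mol at ωB97M-V/def2-TZVP. The blind forecast of 34.0 kcal/mol for the barrier in free energy (harmonic, 1 M) above the minimum at the reactant end of the path at ωB97M-V/def2-TZVP//B3LYP-D3(BJ)/def2-SVP in the gas phase came out 5.3 kcal/mol too high. The step as a whole carries a 12.6 kcal/mol reaction energy in free energy (harmonic, 1 M) between the minima at the two ends of the path at ωB97M-V/def2-TZVP//B3LYP-D3(BJ)/def2-SVP in the gas phase.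

Now we follow the moving hydrogen. We begin at the methyl carbon with H2-C2 measuring 1.10 Å at the reactant end of the path, and then comes H2-C2 measuring 1.41 Å at the transition state. The forecast of 1.42 Å for H2-C2 came out 0.01 Å too long, which counts as a hit. Turning to the oxygen, we have H2-O7 measuring 1.23 Å. The forecast of 1.24 Å for H2-O7 came out 0.01 Å too long, which counts as a hit. The hydroxyl of the dienol ends with H2-O7 measuring 0.97 Å at the product end of the path.

Next we want the electrons. Bond orders are Wiberg bond orders in the IAO basis and charges are IAO charges, at B3LYP-D3(BJ)/def2-SVP. On the moving hydrogen we have a charge of 0.16 e on H2 at the reactant end of the path, then a charge of 0.27 e on H2 at the transition state. The methyl carbon goes with a charge of -0.39 e on C2 at the reactant end of the path, then a charge of -0.46 e on C2 at the transition state. The oxygen goes with a charge of -0.41 e on O7 at the reactant end of the path, then a charge of -0.42 e on O7 at the transition state.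

The two bonds to the moving hydrogen show an H2-C2 bond order of 0.42 and an H2-O7 bond order of 0.44. Along the chain we read a C2-C4 bond order of 1.33 and a C9-C5 bond order of 1.43. The remaining two chain bonds stand with a C4-C9 bond order of 1.31 and a C5-O7 bond order of 1.42.

How far has each bond come? H2-C2 stands at 57% of its change in bond order, and H2-O7 stands at 53% of its change in bond order. On average the two forming and breaking bonds stand at 55% of their change in bond order. At the transition state, H2-C2 and H2-O7 are about equally far along. The blind forecast that the transition state would be late does not hold: the saddle point is central.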